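What happens along this reaction, `C[C:5](=O)[O:1]/[C:8](C)=[CH:3]\[C:4](c1ncco1)=[O:2]>>C[C:5](=O)[O:2]/[C:4](c1ncco1)=[CH:3]\[C:8](C)=[O:1]`, and how high is its barrier?

Let's take it slowly and begin with what the drawing gives you. In the reactant, O1 carries the acetyl group, whose carbonyl carbon is C5. O1 sits on C8, which also bears a methyl group and is double-bonded to C3, a carbon with one hydrogen. C3 is joined to C4, and C4 holds the carbonyl oxygen O2 and the oxazolyl ring. In the product, the acetyl group sits on O2, and O1 is the oxygen of a ketone at C8.

Reading across the arrow, O2-C5 forms and O1-C5 breaks. C4-C3 rises to a double bond, and so does C8-O1. O2-C4 drops to a single bond, and so does C3-C8.

As drawn, from left to right, this step is a 1,5-shift of an acyl group between the two oxygens of an enol ester of a 1,3-dicarbonyl compound.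

From these structures alone, here is what a forecaster made of the step. The forecaster pictured O2 reaching C5 through a cyclic arrangement of O1, C8, C3, C4, O2 and C5. The forecaster reasoned that both sides of the skeleton are conjugated and that the transition state should sit roughly midway. It expected a single transition state, with no tetrahedral intermediate surviving as a minimum, so that the path would run in one stage. The forecaster argued that attack by O2 on C5 should develop before O1 is released. The forecaster guessed a height for the barrier from the distorted acyl carbon that this transfer should need.

Now for the calculation. Energies are given in electronic energy at B3LYP-D3(BJ)/def2-SVP in the gas phase, unless something else is named, and a barrier is counted from the minimum at the reactant end of the path. The bond orders are of Wiberg's kind, in the IAO basis.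

Put your finger on O2-C5 and O1-C5: at 25% of the stretch of the path in which the bonds change the electronic energy at B3LYP-D3(BJ)/def2-SVP in the gas phase is 6.1 kcal/mol above the minimum at the reactant end of the path, with O2-C5 at 2.14 Å (bond order 0.12), O1-C5 at 1.45 Å (0.84).

Where does the transition state lie? The transition state comes at 52% of the stretch of the path in which the bonds change. The blind forecast that the transition state would be central holds: judged by how far the bond changes have come, the transition state is central.

How high is the barrier? The calculation gives a 13.5 kcal/mol barrier in electronic energy above the minimum at the reactant end of the path at B3LYP-D3(BJ)/def2-SVP in the gas phase. Beside it stands a 15.6 kcal/mol barrier in electronic energy above the minimum at the reactant end of the path at ωB97M-V/def2-TZVP//B3LYP-D3(BJ)/def2-SVP in the gas phase. The blind forecast of 29.0 kcal/mol for the barrier in electronic energy above the minimum at the reactant end of the path at B3LYP-D3(BJ)/def2-SVP in the gas phase came out 15.5 kcal/mol too high.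

Do the two bonds at C5 change together or one after the other? O2-C5 reaches half of its change at 53% of the stretch of the path in which the bonds change, and O1-C5 reaches half of its change at 50% of that stretch. On their sequence, the blind forecast that O2-C5 would change before O1-C5 along the path stays open: the calculation does not settle it. The forecast that the path would run in one stage holds: the path runs in one stage.

Look once again at O2-C5 and O1-C5: at 76% of the stretch of the path in which the bonds change the electronic energy at B3LYP-D3(BJ)/def2-SVP in the gas phase is 7.3 kcal/mol above the minimum at the reactant end of the path, with O2-C5 at 1.47 Å (bond order 0.81), O1-C5 at 2.12 Å (0.14).

At 76% of that stretch the path is not yet at its end: the energy there lies 6.7 kcal/mol above the minimum at the product end of the path. The calculation gives a reaction energy of 0.6 kcal/mol in electronic energy between the minima at the two ends of the path at B3LYP-D3(BJ)/def2-SVP in the gas phase.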